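`O=C(C(F)(F)F)[C:5]#[N+:3][S-:7].C/[N:9]=[CH:4]/CCC#N`

The bonds to make are C5-C4 and S7-N9, and the whole step as drawn is `O=C(C(F)(F)F)[C:5]#[N+:3][S-:7].C/[N:9]=[CH:4]/CCC#N>>C[N:9]1[S:7][N:3]=[C:5](C(=O)C(F)(F)F)[C@@H:4]1CCC#N`. I start with the left-hand partner, `O=C(C(F)(F)F)[C:5]#[N+:3][S-:7]`: C5 carries the carbonyl group with its trifluoromethyl group, C5-N3 is drawn as a triple bond, N3 bears the plus charge and S7 the minus charge. The other partner, `C/[N:9]=[CH:4]/CCC#N`, has a methyl group on N9, while C4 carries one hydrogen and the chain that ends in the cyano group. C4-N9 is a double bond here. On the right, in `C[N:9]1[S:7][N:3]=[C:5](C(=O)C(F)(F)F)[C@@H:4]1CCC#N`, C5-N3 is drawn as a double bond and C4-N9 as a single bond. The product holds a five-membered ring with sulfur between the two nitrogens.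

As drawn, from left to right, this step is a 1,3-dipolar cycloaddition of a nitrile sulfide to an imine. This way round is computed here as a rival to the other one; whether partners of these two kinds take it in an experiment is not said here.

A chemist reading this step has plain questions. How high is the barrier to making these bonds? What is the energy difference between the two sides? And how far do those numbers differ from one level of theory to another?

The saddle point and the minima on both sides were optimised once, at B3LYP-D3(BJ)/def2-SVP in gas phase; every other level here is a single point on those geometries. What follows is electronic energy at B3LYP-D3(BJ)/def2-SVP in the gas phase wherever nothing else is named, with each barrier counted from the separated molecules. The calculation finds a 7.4 kcal/mol barrier in electronic energy above the separated molecules at B3LYP-D3(BJ)/def2-SVP in the gas phase. Across the whole step the reaction comes with a reaction energy in electronic energy between the separate, relaxed molecules of the two sides at B3LYP-D3(BJ)/def2-SVP in the gas phase that comes to -35.3 kcal/mol.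

Now the other levels, each a fresh energy on those structures. Three of the levels share one functional and differ in basis set, and I take those in turn.

The first single point has a 6.9 kcal/mol barrier in electronic energy above the separated molecules at B3LYP-D3(BJ)/6-31G(d)//B3LYP-D3(BJ)/def2-SVP in the gas phase. For the two sides it has a reaction energy in electronic energy between the separate, relaxed molecules of the two sides at B3LYP-D3(BJ)/6-31G(d)//B3LYP-D3(BJ)/def2-SVP in the gas phase that comes to -36.0 kcal/mol. In electronic energy in the gas phase, the change from B3LYP-D3(BJ)/def2-SVP to B3LYP-D3(BJ)/6-31G(d)//B3LYP-D3(BJ)/def2-SVP moves the barrier, counted from the separated molecules, by 0.5 kcal/mol, which counts as about the same.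

The basis set changes again. This single point delivers a 10.8 kcal/mol barrier in electronic energy above the separated molecules at B3LYP-D3(BJ)/def2-TZVP//B3LYP-D3(BJ)/def2-SVP in the gas phase. Between the two sides stands a reaction energy in electronic energy between the separate, relaxed molecules of the two sides at B3LYP-D3(BJ)/def2-TZVP//B3LYP-D3(BJ)/def2-SVP in the gas phase that comes to -33.8 kcal/mol. In electronic energy in the gas phase, the change from B3LYP-D3(BJ)/def2-SVP to B3LYP-D3(BJ)/def2-TZVP//B3LYP-D3(BJ)/def2-SVP raises the barrier, counted from the separated molecules, by 3.4 kcal/mol.

That leaves two levels with other functionals. One of them keeps the basis set of the previous single point. It brings a 14.0 kcal/mol barrier in electronic energy above the separated molecules at M06-2X/def2-TZVP//B3LYP-D3(BJ)/def2-SVP in the gas phase. The two sides of the step are then set apart by a reaction energy in electronic energy between the separate, relaxed molecules of the two sides at M06-2X/def2-TZVP//B3LYP-D3(BJ)/def2-SVP in the gas phase that comes to -41.4 kcal/mol. In electronic energy in the gas phase, the change from B3LYP-D3(BJ)/def2-SVP to M06-2X/def2-TZVP//B3LYP-D3(BJ)/def2-SVP raises the barrier, counted from the separated molecules, by 6.6 kcal/mol.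

The last level has both another functional and another basis set. Here the calculation has a 13.4 kcal/mol barrier in electronic energy above the separated molecules at ωB97X-D/6-311+G(d,p)//B3LYP-D3(BJ)/def2-SVP in the gas phase. For the two sides it arrives at a reaction energy in electronic energy between the separate, relaxed molecules of the two sides at ωB97X-D/6-311+G(d,p)//B3LYP-D3(BJ)/def2-SVP in the gas phase that comes to -41.0 kcal/mol. In electronic energy in the gas phase, the change from B3LYP-D3(BJ)/def2-SVP to ωB97X-D/6-311+G(d,p)//B3LYP-D3(BJ)/def2-SVP raises the barrier, counted from the separated molecules, by 6.0 kcal/mol.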